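`[N-:2]=[N+:3]=[O:9].C[Si](C)(C)O[CH:7]=[CH2:6]`

Five atoms make up the ring in which the bonds change: N2, N3 and O9 from nitrous oxide, C6 and C7 from the alkene. The step as drawn is `[N-:2]=[N+:3]=[O:9].C[Si](C)(C)O[CH:7]=[CH2:6]>>C[Si](C)(C)O[C@@H:7]1[O:9][N:3]=[N:2][CH2:6]1`. The step drawn here, read from left to right, is a 1,3-dipolar cycloaddition of nitrous oxide to an alkene.

On the left, nitrous oxide is a chain of three atoms: N2 at one end with a formal negative charge, N3 in the middle with a formal positive charge, and O9 at the other end. The alkene carries a trimethylsilyloxy group on C7, and C6 is a bare methylene end. On the right, O9 is joined to C7 and N2 to C6, so the chain and the alkene are closed into one ring of five atoms. O9-C7 forms and N2-C6 forms. C7-C6 drops to a single bond, and so does O9-N3. In the drawn product C7 is bonded to two oxygens, the ring oxygen O9 and the oxygen of the silyloxy group, while C6 is a methylene carbon between C7 and N2. N3 sits between O9 and N2. Those two new bonds are what I want to trace.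

For the numbers that come, barriers are counted from the complex of the two partners; unless something else is named they are given in electronic energy, in the gas phase, at B3LYP-D3(BJ)/def2-SVP. For the bonds, by bond order is meant the Wiberg bond order in the IAO basis, by charge the IAO charge.

The two gaps to watch are O9-C7 and N2-C6, the contacts that become the new ring bonds: at 2% of the stretch of the path in which the bonds change the electronic energy at B3LYP-D3(BJ)/def2-SVP in the gas phase is 12.8 kcal/mol above the complex of the two partners, with O9-C7 at 2.54 Å (bond order 0.04), N2-C6 at 2.44 Å (0.06).

Where along this stretch does the transition state lie? The transition state lies at 40% of the stretch of the path in which the bonds change.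

How high does the climb go? The calculation gives a 24.4 kcal/mol barrier in electronic energy above the complex of the two partners at B3LYP-D3(BJ)/def2-SVP in the gas phase. Beside it stands a 30.0 kcal/mol barrier in electronic energy above the complex of the two partners at ωB97M-V/def2-TZVP//B3LYP-D3(BJ)/def2-SVP in the gas phase.

Two new bonds are in play at that point, one at each end of the alkene. Which of them has come further at the transition state? N2-C6 is further along than O9-C7 at the transition state. How far have the bond changes come there? Judged by how far the bond changes have come at the transition state, 37% on average (under 40% early, over 60% late), the transition state is early; the per cent of the stretch says where it lies on the way, which is another measure.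

Watch N2, C6, O9 and C7 again: at 50% of the stretch of the path in which the bonds change the electronic energy at B3LYP-D3(BJ)/def2-SVP in the gas phase is 22.9 kcal/mol above the complex of the two partners, with O9-C7 at 2.14 Å (bond order 0.33), N2-C6 at 1.84 Å (0.63). The point at 50% of that stretch is not the path's end: its energy stands 30.2 kcal/mol above the minimum at the product end of the path. The step comes out with a -7.3 kcal/mol reaction energy in electronic energy between the minima at the two ends of the path at B3LYP-D3(BJ)/def2-SVP in the gas phase.

Do N2-C6 and O9-C7 change together or one after the other? Along the path O9-C7 lags behind N2-C6. N2-C6 is half changed at 41% of the stretch of the path in which the bonds change, and O9-C7 is half changed at 64% of that stretch. Along the path the bonds change in one stage.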